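In `O=c1o[c:1](C(F)(F)F)[cH:6][cH:4][cH:3]1.OC[C:5]#[CH:8]>>O=C1O[C@@:1]2(C(F)(F)F)[CH:6]=[CH:4][C@@H:3]1[CH:8]=[C:5]2CO`, which bonds have to be made and which broken among C1, C3, C5 and C8?

The step drawn here, read from left to right, is a Diels-Alder reaction of a 2-pyrone with an alkyne.

What are the molecules on the two sides? The pyrone `O=c1o[c:1](C(F)(F)F)[cH:6][cH:4][cH:3]1` is a six-membered ring of five carbons and one oxygen. The ring oxygen links C1 to the carbonyl carbon, the carbonyl carbon is bonded to C3, and C6 and C4 lie on the other path from C1 to C3. The alkyne `OC[C:5]#[CH:8]` has its triple bond between C5 and C8. The product `O=C1O[C@@:1]2(C(F)(F)F)[CH:6]=[CH:4][C@@H:3]1[CH:8]=[C:5]2CO` is a bicycle with C1 and C3 as its bridgeheads. Three bridges of two atoms each join them: C6 and C4; C5 and C8; the ring oxygen and the carbonyl carbon.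

Which bonds are new, and which are gone? The new bonds are C3-C8 and C1-C5, and no bond between two atoms is lost. Written with alternating bonds, the pyrone has double bonds at C6-C1 and C3-C4 and a single bond at C4-C6. On the product side, C6-C1 drops to a single bond, C3-C4 drops to a single bond, and C4-C6 rises to a double bond. C8-C5, a triple bond in the alkyne, stands as a double bond in the product.

What sits at the reacting atoms? C1 carries the trifluoromethyl group and the ring oxygen, and it has no hydrogen. C3 carries a hydrogen and the carbonyl carbon. C8 is the alkyne's end and carries a hydrogen, and C5 carries the hydroxymethyl group.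

All energies are electronic energies in the gas phase; the geometries come from B3LYP-D3(BJ)/def2-SVP and stay the same at both levels; by reaction energy is meant the difference between the separate, relaxed molecules of the two sides. This step's reaction energy is -38.0 kcal/mol at M06-2X/def2-TZVP and -42.2 kcal/mol at ωB97M-V/def2-TZVP: the reaction energy shifts by -4.2 kcal/mol. Within the class, over 389 counted steps, the median shift is -4.9 kcal/mol, with eight of ten between -5.9 kcal/mol and -4.3 kcal/mol; this step, one of those counted, lies over that span. With a further step of this class in hand, its reaction energy at M06-2X/def2-TZVP less 4.9 kcal/mol stands for the one at ωB97M-V/def2-TZVP, usually to within 1.0 kcal/mol (how far the span above reaches from its median); the margin is on the shift between the two levels alone, not on how accurate either level is. This step by the rule: -38.0 kcal/mol less 4.9 kcal/mol comes to -42.9 kcal/mol, where ωB97M-V/def2-TZVP gives -42.2 kcal/mol; 0.7 kcal/mol apart, inside the margin; a step beyond the span's end nearer the median can still lie inside the margin, which is the span's longer side.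

How often such an estimate holds was counted on some computed cases of the class; for further cases it may hold less often.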